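Start with the two bridgehead carbons of `CNC(=O)[C@H]1C[C@@:9]2(C)[N:6]=[N:7][C@@H:5]1[N:8]=[N:3]2`, C9 and C5. C9 carries a methyl group, and its neighbour on the carbon bridge is a methylene. C5 carries one hydrogen, and its neighbour on that bridge is the ring carbon with the methylamide group. That group therefore stands on a carbon one bond from C5 and two bonds from C9. Three bridges of two atoms each join the bridgeheads. One is the carbon bridge. The second is N6 and N7, doubly bonded to each other, with N6 on C9 and N7 on C5. The third is N3 and N8, also doubly bonded, with N3 on C9 and N8 on C5. Any two of the bridges make up a six-membered ring.

The step as drawn takes one nitrogen bridge out of the bicycle as a molecule of dinitrogen: `CNC(=O)[C@H]1C[C@@:9]2(C)[N:6]=[N:7][C@@H:5]1[N:8]=[N:3]2>>CNC(=O)[C@H]1C[C:9](C)=[N:6][N:7]=[CH:5]1.[N:8]#[N:3]`. The bookkeeping can be read off both sides. C9-N3 breaks. N8-C5 breaks. N3-N8 rises to a triple bond, and that pair of atoms leaves. On the bridge that stays, N7-N6 drops to a single bond. C9-N6 rises to a double bond, and C5-N7 rises to a double bond. What remains is `CNC(=O)[C@@H]1[CH:5]=[N:7][N:6]=[C:9](C)C1`, a single six-membered ring in which each former bridgehead is doubly bonded to a nitrogen. The methyl group stays on C9, C5 keeps its hydrogen, and the carbon bridge with its methylamide group is untouched.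

How high is the barrier to this loss of dinitrogen?

Each number in a solvent rests on single points at the gas-phase geometries, in electronic energy at B3LYP-D3(BJ)/def2-SVP, and is set against the gas phase; the barrier is counted from the minimum at the reactant end of the path; up to 0.5 kcal/mol counts as about the same. For opening the bicycle, the calculation finds a barrier of 9.4 kcal/mol in the gas phase. The atoms that leave are N3 and N8, and N6 and N7 remain in the ring. For acetonitrile, the conductor-like model lowers the barrier by 0.1 kcal/mol; SMD raises it by 0.3 kcal/mol: both count as about the same as in the gas phase. For toluene, the conductor-like model leaves the barrier unchanged to the tenth of a kcal/mol; SMD raises it by 0.2 kcal/mol: both count as about the same as in the gas phase. Acetonitrile and toluene leave the barrier about where the other does, 0.1 kcal/mol apart, both in the conductor-like model. Charges are IAO charges. The labelled atoms are the bridgeheads C9 and C5 and the four nitrogens N3, N8, N6 and N7; at them C9-N3 and N8-C5 break, N3-N8 rises to a triple bond, N7-N6 drops to a single bond, and C9-N6 and C5-N7 each rise to a double bond. Signs aside, the labelled atoms bear about as much charge at the transition state as at the reactant end of the path. In every 100 steps computed alike whose labelled atoms bear about as much charge, signs aside, at the transition state, acetonitrile in the conductor-like model lowers the barrier in 55, raises it in 12 and leaves it about the same in 33: this step belongs to the 33 with about the same barrier; in SMD acetonitrile leaves this step's barrier about the same.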